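Let us begin with what the forecaster could see and what it could not. It had the structures, the bonds that change, the level and the medium in front of it. It had no number from the calculation, neither a geometry nor an energy. We put the same step on the board: `C[C@@H](COc1c(Cl)cccc1Cl)[N@H+:3](Cc1ccc2c(c1)C(C)(C)N(O)C2(C)C)[C@@:10](C)(Oc1ccccc1)[O-:7].c1[c:8]([nH:2]ccc1)=[O:9]>>c1ccccc1O[C@:10](C)([N:3]([C@@H](C)COc1c(cccc1Cl)Cl)Cc1ccc2C(N(O)C(C)(c2c1)C)(C)C)[OH:7].c1cc[n:2][c:8](c1)[OH:9]`. The step is a proton relay through 2-pyridone that turns a zwitterionic tetrahedral adduct into the neutral one.

Let us read the left side together. The substrate has a positive charge on N3, which bears H3, and a negative charge on O7, which is bonded to C10. C10 also bears a methyl group and a phenoxy group, and it is bonded to N3. The pyridone has H2 on N2 and a double bond between C8 and O9. On the right side the former H2 stands on O7, the former H3 stands on O9, and neither formal charge remains. So two bonds form, O7-H2 and H3-O9, and two break, N3-H3 and N2-H2. The dichlorophenyl ether and the fused ring system on N3 are drawn the same on both sides.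

Now the forecaster's reasoning, told briefly. The forecaster reasoned that the separated charges on O7 and N3 would be very poorly stabilised in the gas phase. It expected the loss of those charges to make the step strongly downhill. The forecaster argued that the barrier should shrink with that driving force. It thought that the change of tautomer should add only a small cost. Zero-point loss in the stretches of the moving protons should bring the free energy barrier down further.

The forecaster pictured a concerted but asynchronous motion of the two protons. It reasoned that the alkoxide would be the stronger driving partner. H2 should therefore have moved the greater distance, with N2-H2 well stretched. The forecaster concluded that charge on O9 should then pull H3. N3-H3 should stay closer to its normal length, with a more moderate stretch.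

We turn to the calculation. Coordinates and energies come from OrbMol v2, which is a neural network potential. Now to the energies: gas-phase free energy (298 K and 1 atm, Grimme's treatment of low modes) is meant, counted from the minimum at the start of the path; at the reactant end the molecules form a single complex. Take the overall energy: the step has a reaction energy that comes to -3.8 kcal/mol from start to end of the path, the products staying together as one complex. For the height of the saddle point, the calculation shows a barrier of 1.5 kcal/mol. The blind forecast of 3.0 kcal/mol for the barrier turned out 1.5 kcal/mol too high. One arrangement and conformer of the partners was followed, and a lower one may exist.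

Next comes the geometry, and we take the two forming bonds. The product has O7-H2 of length 0.99 Å at the product end of the path and H3-O9 measuring 0.99 Å at the path's end. At the saddle point, H3-O9 in the transition state, 1.53 Å, is longer than O7-H2, 1.14 Å. Wiberg bond orders come from GFN2-xTB. The same picture carries a bond order of 0.53 for O7-H2 at the saddle point and a bond order of 0.17 for H3-O9. The heavier atoms have their bond orders too, and here the saddle point shows a bond order of 1.13 for C10-O7, a bond order of 0.82 for N3-C10 and a bond order of 1.38 for O9-C8.

Now the proton on N3. The reactant has an N3-H3 distance of 1.04 Å at the start of the path. The saddle point has a bond order of 0.71 for N3-H3 at the saddle and N3-H3 measuring 1.09 Å at the saddle point. The guess of 1.18 Å for N3-H3 proved 0.09 Å too long.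

Over on the pyridone, the reactant has N2-H2 measuring 1.05 Å in the path's first minimum. In the picture of the saddle point we read a bond order of 0.34 for N2-H2 in the transition structure and N2-H2 measuring 1.37 Å at the saddle. The guess of 1.32 Å for N2-H2 lay 0.05 Å too short. The potential approximates ωB97M-V in def2-TZVPD. To agree with DFT on steps of this kind, the energy of the saddle point was lowered by three tenths of a kcal/mol.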